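Start with what sits around the reacting atoms in `CO[C:8](=[CH2:9])[O:5][CH2:1][C:2](c1ccco1)=[CH2:7]`. C8 carries a methoxy group and the methylene end C9, and it is tied through O5 to the allylic carbon C1. C2 bears the furyl ring and the other methylene end, C7. On going to `CO[C:8]([CH2:9][CH2:7][C:2](c1ccco1)=[CH2:1])=[O:5]`, C9-C7 forms and O5-C1 breaks. C8-O5 rises to a double bond and so does C1-C2. C9-C8 drops to a single bond, and C2-C7 drops to a single bond as well. The six reacting atoms form a ring at the transition state, and its shape is a chair.

Before any number, the blind forecast. The forecaster reasoned that the methoxy group on C8 should push electron density toward C9 and so trim the barrier relative to the unsubstituted parent ether. The forecaster thought the furyl ring on C2 would steady radical-like character growing at C2 and should trim it further. For the reaction energy, the forecaster argued that trading a weak carbon-oxygen single bond and a carbon-carbon pi bond for a carbon-carbon single bond and an ester carbonyl should release plenty of energy. It reasoned that the starting ketene acetal would add to that release.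

Convention for my notes: what follows is electronic energy at ωB97M-V/def2-TZVP on geometries from B3LYP-D3(BJ)/def2-SVP in the gas phase wherever nothing else is named, with each barrier counted from the reactant at its lowest located minimum. For the saddle point the calculation gives a barrier of 24.3 kcal/mol in electronic energy above the reactant at its lowest located minimum at ωB97M-V/def2-TZVP//B3LYP-D3(BJ)/def2-SVP in the gas phase. Concerning this climb, the blind forecast of 24.0 kcal/mol for the barrier in electronic energy above the reactant at its lowest located minimum at ωB97M-V/def2-TZVP//B3LYP-D3(BJ)/def2-SVP in the gas phase was 0.3 kcal/mol too low, which counts as a hit. The two sides are separated by a reaction energy in electronic energy between the separate, relaxed molecules of the two sides at ωB97M-V/def2-TZVP//B3LYP-D3(BJ)/def2-SVP in the gas phase that comes to -37.3 kcal/mol. The blind forecast of -27.0 kcal/mol for the reaction energy in electronic energy between the separate, relaxed molecules of the two sides at ωB97M-V/def2-TZVP//B3LYP-D3(BJ)/def2-SVP in the gas phase was 10.3 kcal/mol too high.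

Now the kinds of energy, one after another. With vibrations in, going from electronic energy to electronic energy with zero-point energy at B3LYP-D3(BJ)/def2-SVP in the gas phase lowers the barrier, counted from the reactant at its lowest located minimum, by 1.4 kcal/mol. Next, going from electronic energy to enthalpy at B3LYP-D3(BJ)/def2-SVP in the gas phase lowers the barrier, counted from the reactant at its lowest located minimum, by 1.6 kcal/mol. The free energy of activation is the gap in free energy between the saddle point and the reactant, and it is the quantity that enters a rate expression. In the harmonic treatment, going from electronic energy to free energy (harmonic, 1 atm) at B3LYP-D3(BJ)/def2-SVP in the gas phase moves the barrier, counted from the reactant at its lowest located minimum, by 0.8 kcal/mol, which counts as about the same. The version I will quote in these notes is a barrier of 23.1 kcal/mol in free energy (low modes after Grimme, 1 M) above the reactant at its lowest located minimum at ωB97M-V/def2-TZVP//B3LYP-D3(BJ)/def2-SVP in the gas phase.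

Then the levels, same geometries throughout: on the geometries optimised at B3LYP-D3(BJ)/def2-SVP, the saddle point's and those of the minima on both sides, the barrier in electronic energy above the reactant at its lowest located minimum in the gas phase comes to 20.4 kcal/mol at B3LYP-D3(BJ)/def2-SVP, 20.3 kcal/mol at B3LYP/6-31G(d), 24.2 kcal/mol at M06-2X/6-311+G(d,p), 25.3 kcal/mol at M06-2X/def2-TZVP and 24.3 kcal/mol at ωB97M-V/def2-TZVP. Against the geometry's own level, set against B3LYP-D3(BJ)/def2-SVP, B3LYP/6-31G(d)//B3LYP-D3(BJ)/def2-SVP moves the barrier, counted from the reactant at its lowest located minimum, by 0.2 kcal/mol, which counts as about the same, both in electronic energy in the gas phase. With the two remaining functional and basis pairs, set against B3LYP-D3(BJ)/def2-SVP, M06-2X/6-311+G(d,p)//B3LYP-D3(BJ)/def2-SVP raises the barrier, counted from the reactant at its lowest located minimum, by 3.7 kcal/mol, both in electronic energy in the gas phase, and set against B3LYP-D3(BJ)/def2-SVP, M06-2X/def2-TZVP//B3LYP-D3(BJ)/def2-SVP raises the barrier, counted from the reactant at its lowest located minimum, by 4.9 kcal/mol, both in electronic energy in the gas phase.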